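On seeing `[BH3-:9][NH3+:6].CCC(C)(C)[CH:7]=[O:8]>>[BH2:9][NH2:6].CCC(C)(C)[CH2:7][OH:8]`, the forecaster reasoned that H9 on boron would leave as a hydride and that H6 on nitrogen would leave as a proton. The step drawn here, read from left to right, is a transfer of two hydrogens from an amine borane to a carbonyl group. Partner A is `[BH3-:9][NH3+:6]`, which bears N6, H9, H6 and B9, and partner B is `CCC(C)(C)[CH:7]=[O:8]`, which bears C7 and O8. In partner A, B9 carries a formal negative charge and N6 a formal positive charge, and each of the two atoms bears three hydrogens. In partner B, C7 is a carbonyl carbon joined to O8, to one hydrogen and to a quaternary carbon with two methyl groups and an ethyl group. The products as drawn are `[BH2:9][NH2:6]` and `CCC(C)(C)[CH2:7][OH:8]`. Two bonds form, H9-C7 and H6-O8, and two break, B9-H9 and H6-N6, while the C7-O8 bond drops to a single bond.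

The forecaster pictured the carbonyl group as polarised the opposite way to partner A. It reasoned that H9 would be the more loosely held hydrogen and that C7 would be the electrophilic site. The forecaster expected an advanced transfer of H9 at the saddle point. The forecaster expected the proton to move mostly after the barrier, once O8 became basic. The H9-C7 distance should therefore be that of an advanced transfer, and the H6-N6 distance should be only slightly stretched. The quaternary carbon should push a little electron density toward C7. The forecaster argued that this should reduce the electrophilicity of C7, and its size should impede the approach of partner A. The barrier should be a bit higher than for an unhindered aldehyde. The forecaster argued that the new oxygen-hydrogen bond would be strong and that the reaction would be clearly exothermic. That release of energy should keep the saddle point from being late. The forecaster concluded that an advanced transfer of H9 and a barely started transfer of H6 would balance in a central transition state.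

The optimised saddle point comes next, bond by bond. Around C7, the structure has H9-C7 at 1.41 Å at the transition state, against H9-C7 at 1.11 Å at the product end of the path. The blind forecast of 1.45 Å for H9-C7 at the transition state is 0.04 Å longer than the calculated value and counts as a hit. The boron side of H9 compares B9-H9 at 1.23 Å at the reactant end of the path with B9-H9 at 1.36 Å at the transition state. For the hydrogen leaving nitrogen, the structures hold H6-N6 at 1.04 Å at the reactant end of the path and H6-N6 at 1.15 Å at the transition state. The forecast of 1.12 Å for H6-N6 is 0.03 Å shorter than the calculated value and counts as a hit. On the oxygen side of H6, the structure has H6-O8 at 1.35 Å, against H6-O8 at 0.97 Å at the product end of the path.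

The height of the step is the next question, and here energies are given in electronic energy at ωB97M-V/def2-TZVP//B3LYP-D3(BJ)/def2-SVP in the gas phase, unless something else is named, and a barrier is counted from the complex of the two partners. The overall balance of the step is a reaction energy in electronic energy between the minima at the two ends of the path at ωB97M-V/def2-TZVP//B3LYP-D3(BJ)/def2-SVP in the gas phase that comes to -14.7 kcal/mol. On the geometries optimised at B3LYP-D3(BJ)/def2-SVP, the saddle point's and those of the minima on both sides, the barrier in electronic energy above the complex of the two partners in the gas phase comes to 11.0 kcal/mol at B3LYP-D3(BJ)/def2-SVP, 12.5 kcal/mol at B3LYP-D3(BJ)/def2-TZVP, 11.3 kcal/mol at M06-2X/6-311+G(d,p), 11.5 kcal/mol at M06-2X/def2-TZVP and 14.4 kcal/mol at ωB97M-V/def2-TZVP. The blind forecast of 24.0 kcal/mol for the barrier in electronic energy above the complex of the two partners at ωB97M-V/def2-TZVP//B3LYP-D3(BJ)/def2-SVP in the gas phase lies 9.6 kcal/mol over the calculated value.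

Reaching the saddle point costs each partner energy, and the electronic distortion energy of partner A at B3LYP-D3(BJ)/def2-SVP in the gas phase, 19.8 kcal/mol, is larger than that of partner B, 13.6 kcal/mol. Opposite these costs stands an electronic interaction energy of -35.3 kcal/mol between the two distorted partners at the transition state at B3LYP-D3(BJ)/def2-SVP in the gas phase. The frontier orbitals come next, and the gap from the HOMO of partner B to the LUMO of partner A at B3LYP-D3(BJ)/def2-SVP, 7.0 eV, is larger than the gap from the HOMO of partner A to the LUMO of partner B at B3LYP-D3(BJ)/def2-SVP, 6.7 eV.

The remaining questions concern charge and the progress of the bonds, and bond orders are Wiberg bond orders in the IAO basis and charges are IAO charges, at B3LYP-D3(BJ)/def2-SVP. Charge moves between the partners: partner A has given up 0.24 e of charge at the transition state, and partner B has taken up 0.24 e of charge at the transition state. Around H9, the saddle point has H9-C7 with a bond order of 0.41 at the transition state and B9-H9 with a bond order of 0.54. Around H6, the same structure has H6-O8 with a bond order of 0.30 and H6-N6 with a bond order of 0.59. B9-H9 stands at 45% of its change in bond order, and H9-C7 stands at 43% of its change in bond order. H6-O8 stands at 30% of its change in bond order, and H6-N6 stands at 29% of its change in bond order. The path has a single stage, with a synchronicity of 0.87 at the transition state. The four forming and breaking bonds have made 37% of their change in bond order on average at the transition state. The blind forecast that the transition state would be central does not hold: the saddle point is early.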